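`[O:5]=[CH2:8].C[CH2:3][C:9](N)(O)[OH:4]`

Among C8-C3, O5-H4, C3-C9 and H4-O4, which bonds have to be made and which broken in `[O:5]=[CH2:8].C[CH2:3][C:9](N)(O)[OH:4]>>N[C:9](O)=[O:4].C[CH2:3][CH2:8][OH:5]`?

What changes in this step is this: a carbon-carbon bond forms, a hydrogen-oxygen bond forms, a carbon-carbon bond breaks, a hydrogen-oxygen bond breaks, a carbon-oxygen single bond becomes a double bond and a carbon-oxygen double bond becomes a single bond; the class of this step holds steps that start from two molecules, taken from a public data set and computed anew, that share one pattern of such changes with it. The sorting looks at the changing bonds and at which of them share an atom, at nothing beyond in the molecules; the members hold up to 10 non-hydrogen atoms.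

What are the two molecules? One is formaldehyde: C8 bears two hydrogens and a double bond to O5. In the other, C9 bears an amino group, a hydroxyl group, the hydroxyl group O4-H4 and the methylene carbon C3, which carries a methyl group.

Which atoms change partners? C3-C9 breaks and C8-C3 forms, joining C3 to the formaldehyde carbon. H4-O4 breaks and O5-H4 forms, with H4 passing from O4 to O5. C8-O5 drops to a single bond, and C9-O4 rises to a double bond.

What shape do the reacting atoms take at the saddle point? There C3, C8, O5, H4, O4 and C9 form a ring of six atoms.

What comes out? One product is carbamic acid, with C9 now bearing three groups, all through nitrogen or oxygen. The other is propanol, whose carbon chain ends at C8 in the hydroxyl group O5-H4.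

On geometries from B3LYP-D3(BJ)/def2-SVP throughout: electronic energies in the gas phase, with barriers from the separated molecules.

The barrier of this step: 41.0 kcal/mol at B3LYP-D3(BJ)/def2-SVP; 53.7 kcal/mol at ωB97M-V/def2-TZVP; the move, +12.7 kcal/mol. Among the 119 steps of its class computed alike the median move is +9.9 kcal/mol; between +7.4 kcal/mol and +12.7 kcal/mol lie eight of ten: this step lies at the upper edge of that span. What carries over to a next step computed alike is the barrier at B3LYP-D3(BJ)/def2-SVP plus the class's median, with an allowance of 2.8 kcal/mol, as an estimate of the barrier at ωB97M-V/def2-TZVP: the sum lay that near in eight of ten or more of the steps counted. Taken as it is, this step's barrier at B3LYP-D3(BJ)/def2-SVP misses the one at ωB97M-V/def2-TZVP by 12.7 kcal/mol; with the median added it reads 50.9 kcal/mol and misses by 2.8 kcal/mol: within the allowance. The 119 steps counted include this step.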